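`C1C[N:4]([C@H](C1)COc1ccc(Oc2ccc(cc2)Cl)cc1)CCC(O)=O.c1(ccc(cc1)[CH2:7][Br:2])F`

What has to change here? N4-C7 has to form and C7-Br2 has to break, and the drawing shows where those atoms stand: `C1C[N:4]([C@H](C1)COc1ccc(Oc2ccc(cc2)Cl)cc1)CCC(O)=O.c1(ccc(cc1)[CH2:7][Br:2])F>>O=C(O)CC[N@+:4]1([CH2:7]c2ccc(F)cc2)CCC[C@@H]1COc1ccc(Oc2ccc(Cl)cc2)cc1.[Br-:2]`.

In kind, the step is a substitution of halide by a tertiary amine.

What surrounds the reacting atoms? In the substrate, N4 sits in a saturated ring and bears three carbons: two of the ring and one of the chain that ends in the carboxylic acid group. One of those ring carbons is a stereocentre and carries a methylene bound to an aryloxy group. In the fluorobenzyl bromide, C7 is a methylene between Br2 and a benzene ring with fluorine para to it. In the product, N4 bears four carbons and a formal positive charge, and bromide is a separate ion.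

What has to be known next is the geometry of the transition state, and for that a scale is needed. The calculation gives C7-Br2 of length 1.96 Å at the path's reactant end, and N4-C7 at 1.53 Å at the path's end. The saddle point shows lengths of 2.01 Å for N4-C7 and 2.60 Å for C7-Br2 in the transition structure.

Lengths alone leave open how much bonding is present. How much is there? Charges and Wiberg bond orders were computed with GFN2-xTB. The optimised structure shows N4-C7 with a bond order of 0.34 in the transition state and C7-Br2 with a bond order of 0.44.

Which partner gives electrons? The substrate has given up charge at the saddle point, and the fluorobenzyl bromide has taken up charge at the transition state.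

How high, then, is the climb? The source of the coordinates and energies is a neural network potential, OrbMol v2. Gas-phase free energy (low modes after Grimme, 1 atm and 298 K) is meant, counted from the partners' complex, where nothing else is named. The step comes with a barrier that comes to 26.6 kcal/mol. A single initial conformer lies behind the barrier. The potential imitates ωB97M-V in def2-TZVPD.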